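Which bonds have to be made and broken between the labelled atoms in `C1CC1[N+:7](=[CH2:9])[O-:8].CCN(C)[C:6]#[N:1]>>CCN(C)[C:6]1=[N:1][CH2:9][N:7](C2CC2)[O:8]1`?

The step drawn here, read from left to right, is a 1,3-dipolar cycloaddition of a nitrone to a cyano group.

Two bonds have to be made: C9-N1 and O8-C6. None is drawn as breaking. C9-N7 drops to a single bond, and N1-C6, a triple bond in the reactant, is a double bond in the product.

Now the molecules behind these labels. The nitrone `[CH2:9]=[N+:7]([O-:8])C1CC1` carries a methylene end, C9, doubly bonded to N7. N7 bears a positive formal charge, the cyclopropyl ring and O8, and O8 bears the negative formal charge. The partner `CCN(C)[C:6]#[N:1]` holds the cyano group: C6 is triple-bonded to N1, which has no further substituent, and C6 also bears an amine nitrogen with one ethyl and one methyl group.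

The product `CCN(C)[C:6]1=[N:1][CH2:9][N:7](C2CC2)[O:8]1` has a new five-membered ring of C6, N1, C9, N7 and O8. In it C6 bears O8, N1 and the amine nitrogen, C9 is a methylene between N1 and N7, and N7 is a neutral nitrogen bearing O8 and the cyclopropyl ring.

Barriers from the separated molecules, in electronic energy, in the gas phase, on geometries optimised at B3LYP-D3(BJ)/def2-SVP.

The barrier of this step: 9.2 kcal/mol at B3LYP-D3(BJ)/def2-SVP; 13.5 kcal/mol at B3LYP-D3(BJ)/def2-TZVP; the move, +4.3 kcal/mol.

Of its class 57 steps are computed alike: for them that move has a median of +4.8 kcal/mol, and eight of ten lie between +4.1 kcal/mol and +5.5 kcal/mol: this step lies inside that span.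

The barrier at B3LYP-D3(BJ)/def2-TZVP of a next step computed alike is estimated by its barrier at B3LYP-D3(BJ)/def2-SVP with the class's median added, give or take 0.7 kcal/mol: no fewer than eight of ten counted steps lay within the allowance.

The bare distance between this step's two barriers is 4.3 kcal/mol; the sum with the median is 14.0 kcal/mol, 0.5 kcal/mol the distance left: within the allowance.

The 57 steps counted do not include this step.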